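What does exchanging the ethoxy group on the side chain of the alkyne for a trifluoromethyl group do to the barrier of this cycloaddition with vinyl azide, and what does the transition state look like in each case?

As drawn, the ethoxy member is `C=C[N:8]=[N+:9]=[N-:7].CCOC[C:3]#[CH:6]>>C=C[n:8]1[n:9][n:7][cH:6][c:3]1COCC`. The azide `C=C[N:8]=[N+:9]=[N-:7]` carries a vinyl group on N8, while N7 is its terminal nitrogen and bears no substituent. The alkyne `CCOC[C:3]#[CH:6]` has a hydrogen on C6 and a methylene on C3. Two bonds form, N8-C3 and N7-C6, and in the product `C=Cn1nncc1COCC` the vinyl group and the side chain stand on neighbouring ring atoms. The trifluoromethyl member keeps the same azide and takes the alkyne `FC(F)(F)C[C:3]#[CH:6]`. The one change is the group on that methylene. The methylene stands on C3, so the changed group touches no atom that gains a bond.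

From these structures one would expect an influence damped by the saturated carbon between the group and C3. The forecaster reasoned that only an inductive effect would remain. It expected the trifluoromethyl group to pull electron density strongly through the methylene and to shave a little off the barrier. The ethoxy group should withdraw more weakly. The forecaster expected a slightly lower barrier for the trifluoromethyl member, with the two barriers close enough to call effectively the same.

What follows is electronic energy at ωB97M-V/def2-TZVP on geometries from B3LYP-D3(BJ)/def2-SVP in the gas phase, with each barrier counted from the separated molecules, wherever nothing else is named. On the order of the two barriers, the blind forecast that the two barriers would come out about the same does not hold: the barrier in electronic energy above the separated molecules at ωB97M-V/def2-TZVP//B3LYP-D3(BJ)/def2-SVP in the gas phase for the trifluoromethyl member, 20.2 kcal/mol, is higher than that for the ethoxy member, 17.4 kcal/mol. The blind forecast of 0.6 kcal/mol for the gap between the two barriers in electronic energy above the separated molecules at ωB97M-V/def2-TZVP//B3LYP-D3(BJ)/def2-SVP in the gas phase came out 2.2 kcal/mol too small. In the calculation, the barrier in electronic energy above the separated molecules at ωB97M-V/def2-TZVP//B3LYP-D3(BJ)/def2-SVP in the gas phase of the ethoxy member lies 2.8 kcal/mol below that of the trifluoromethyl member.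

Now the transition states. Charges are IAO charges and bond orders are Wiberg bond orders in the IAO basis, at B3LYP-D3(BJ)/def2-SVP. The side chain stands on C3, and the next bond to ask about is N8-C3, with N7-C6 beside it. At the transition state of the ethoxy member, N7-C6 and N8-C3 are about equally far along, and at the transition state of the trifluoromethyl member, N7-C6 and N8-C3 are about equally far along. Across the pair, the two members are about the same in the share of its change in bond order that N8-C3 has made, the share of its change in bond order that N7-C6 has made, the charge on N8, the charge on N7 and the charge on C6, all at the transition state. The transition state is early in both members. The carbon that bears the side chain shows -0.02 e on C3 at the transition state of the ethoxy member and 0.00 e on C3 at the transition state of the trifluoromethyl member.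

At the product end of the path, the reaction energy in electronic energy between the separate, relaxed molecules of the two sides at ωB97M-V/def2-TZVP//B3LYP-D3(BJ)/def2-SVP in the gas phase for the ethoxy member, -73.9 kcal/mol, is lower than that for the trifluoromethyl member, -71.7 kcal/mol. A second pair of barriers completes the comparison, and there the barrier in electronic energy above the separated molecules at B3LYP-D3(BJ)/def2-SVP in the gas phase for the ethoxy member, 10.0 kcal/mol, is lower than that for the trifluoromethyl member, 13.9 kcal/mol.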